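`C[c:3]1o[c:9](C)[cH:7][cH:8]1.O=[N+]([O-])[CH:1]=[CH2:4]`

Look at the ring of six atoms in which the bonds change: C3, C8, C7 and C9 come from the furan `C[c:3]1[cH:8][cH:7][c:9](C)o1`, C1 and C4 from the nitroalkene `[CH2:4]=[CH:1][N+](=O)[O-]`. Follow it round. C3-C4 forms and C9-C1 forms. C8-C7 rises to a double bond. C3-C8 drops to a single bond, C7-C9 drops to a single bond, and C4-C1 drops to a single bond. The product is the oxygen-bridged bicycle `C[C@:3]12[CH:8]=[CH:7][C@:9](C)(O1)[C@@H:1]([N+](=O)[O-])[CH2:4]2`, with the nitro group on C1, and the saddle point is the endo one.

How high is the barrier? Before you write anything down, ask what kind of number you want. A convention comes ahead of any value: the level is ωB97M-V/def2-TZVP//B3LYP-D3(BJ)/def2-SVP in the gas phase and the energies are given in electronic energy, unless something else is named; a barrier is counted from the separated molecules. On that footing the saddle point stands at a 12.3 kcal/mol barrier in electronic energy above the separated molecules at ωB97M-V/def2-TZVP//B3LYP-D3(BJ)/def2-SVP in the gas phase.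

Now walk through the kinds of energy. What does zero-point energy do? You get a 13.9 kcal/mol barrier in electronic energy with zero-point energy above the separated molecules at ωB97M-V/def2-TZVP//B3LYP-D3(BJ)/def2-SVP in the gas phase. Next comes a 13.0 kcal/mol barrier in enthalpy above the separated molecules at ωB97M-V/def2-TZVP//B3LYP-D3(BJ)/def2-SVP in the gas phase. And the free energy? Here the same saddle point carries a 27.3 kcal/mol barrier in free energy (harmonic, 1 atm) above the separated molecules at ωB97M-V/def2-TZVP//B3LYP-D3(BJ)/def2-SVP in the gas phase.

What is the treatment of low modes after Grimme? Each vibration's entropy is placed between that of a harmonic oscillator and that of a free rotor, closer to the rotor the softer the vibration is, while zero-point energy and enthalpy stay harmonic. With it the calculation yields a 27.5 kcal/mol barrier in free energy (low modes after Grimme, 1 atm) above the separated molecules at ωB97M-V/def2-TZVP//B3LYP-D3(BJ)/def2-SVP in the gas phase. Change the standard state as well and you read a 25.6 kcal/mol barrier in free energy (low modes after Grimme, 1 M) above the separated molecules at ωB97M-V/def2-TZVP//B3LYP-D3(BJ)/def2-SVP in the gas phase.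

Now keep the geometries and change the level. What does each one give? Side by side, on the geometries optimised at B3LYP-D3(BJ)/def2-SVP, the saddle point's and those of the minima on both sides, the barrier in electronic energy above the separated molecules in the gas phase comes to 7.7 kcal/mol at B3LYP-D3(BJ)/def2-SVP, 11.9 kcal/mol at B3LYP-D3(BJ)/def2-TZVP, 9.0 kcal/mol at M06-2X/6-311+G(d,p), 4.4 kcal/mol at PBE0-D3(BJ)/def2-SVP and 12.3 kcal/mol at ωB97M-V/def2-TZVP. Against the level of the geometry itself, set against B3LYP-D3(BJ)/def2-SVP, B3LYP-D3(BJ)/def2-TZVP//B3LYP-D3(BJ)/def2-SVP raises the barrier, counted from the separated molecules, by 4.2 kcal/mol, both in electronic energy in the gas phase. For the next functional, set against B3LYP-D3(BJ)/def2-SVP, M06-2X/6-311+G(d,p)//B3LYP-D3(BJ)/def2-SVP raises the barrier, counted from the separated molecules, by 1.3 kcal/mol, both in electronic energy in the gas phase. For the third, set against B3LYP-D3(BJ)/def2-SVP, PBE0-D3(BJ)/def2-SVP//B3LYP-D3(BJ)/def2-SVP lowers the barrier, counted from the separated molecules, by 3.3 kcal/mol, both in electronic energy in the gas phase.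

The medium is left. What does acetonitrile do to the barrier? In one continuum model, going from the gas phase to a conductor-like polarizable continuum model of acetonitrile at B3LYP-D3(BJ)/def2-SVP, in electronic energy, lowers the barrier, counted from the separated molecules, by 1.3 kcal/mol. In the other, going from the gas phase to the SMD (solvation model based on density) continuum model of acetonitrile at B3LYP-D3(BJ)/def2-SVP, in electronic energy, moves the barrier, counted from the separated molecules, by 1.0 kcal/mol, which counts as about the same. And toluene? There, going from the gas phase to a conductor-like polarizable continuum model of toluene at B3LYP-D3(BJ)/def2-SVP, in electronic energy, moves the barrier, counted from the separated molecules, by 0.6 kcal/mol, which counts as about the same, and going from the gas phase to the SMD (solvation model based on density) continuum model of toluene at B3LYP-D3(BJ)/def2-SVP, in electronic energy, moves the barrier, counted from the separated molecules, by 0.0 kcal/mol, which counts as about the same.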